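How far can somebody get with this step from the drawn structures alone, before any calculation has been done?

That is a fair thing to ask, and the plainest answer comes from following one forecaster through it. This forecaster could see the structures, the bonds that change, the level, the medium and what was being asked. It could see no number of the calculation: no energy, no distance, no bond order. Let us look at what it had in front of it. The step as drawn is `C1CCC(C[CH:1]=[O+:8][BH3-:4])C1>>C1CCC(C[CH2:1][O:8][BH2:4])C1`.

As drawn, from left to right, this step is a hydride shift from boron to carbon in the Lewis adduct of a borane and a carbonyl compound.

Read the left side slowly. O8 is bound to B4 and doubly bound to C1, and it carries a positive formal charge, while B4 carries a negative one. Three hydrogens stand on B4, and H4 is one of them. C1 bears one further hydrogen and a methylene group. That methylene group leads to a five-membered carbon ring. Now read the right side. The former H4 stands on C1, B4 keeps two hydrogens, and O8 is singly bound to both C1 and B4. The formal charges are gone. So the H4-C1 bond forms, the B4-H4 bond breaks, and C1-O8 drops to a single bond.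

Here is how the reasoning went from there. The forecaster reasoned that the bond from O8 to B4 should leave C1 strongly polarized and electron poor. It pictured H4 passing from B4 to C1 inside the complex. The forecaster argued that a transfer inside a preformed complex should come easily because the geometry would already be organized and the charge separation would be relieved on the way. At the transition state it expected a moderate stretch of B4-H4 and a fairly symmetric placing of H4 between B4 and C1. The forecaster concluded that a strongly downhill step through a tight cyclic passage should have a central transition state.

Now we can open the calculation, one question at a time, beginning with the energies. Barriers are counted from the minimum at the reactant end of the path; unless something else is named they are given in electronic energy, in the gas phase, at ωB97M-V/def2-TZVP//B3LYP-D3(BJ)/def2-SVP. For the overall balance, the step has a reaction energy in electronic energy between the minima at the two ends of the path at ωB97M-V/def2-TZVP//B3LYP-D3(BJ)/def2-SVP in the gas phase that comes to -35.9 kcal/mol.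

How high is the climb to the transition state? Five levels can be laid side by side here. The barrier in electronic energy above the minimum at the reactant end of the path in the gas phase, always with the saddle point and the minima on both sides as optimised at B3LYP-D3(BJ)/def2-SVP, comes to 15.6 kcal/mol at B3LYP-D3(BJ)/def2-SVP, 15.9 kcal/mol at B3LYP/6-31G(d), 13.9 kcal/mol at M06-2X/6-311+G(d,p), 14.4 kcal/mol at ωB97X-D/def2-TZVP and 14.0 kcal/mol at ωB97M-V/def2-TZVP. The blind forecast of 12.0 kcal/mol for the barrier in electronic energy above the minimum at the reactant end of the path at ωB97M-V/def2-TZVP//B3LYP-D3(BJ)/def2-SVP in the gas phase came out 2.0 kcal/mol too low, which counts as a hit.

And what does the top of that climb look like? The calculation locates a saddle point with a single imaginary frequency of 251i cm-1. H4-C1 makes up 99% of the stretching of the two forming and breaking bonds in the imaginary mode. Along the path the bonds change in one stage.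

Take the two bonds at the moving hydrogen one by one. For the bond leaving boron, the calculation has a B4-H4 distance of 1.22 Å at the reactant end of the path and a B4-H4 distance of 1.25 Å at the transition state. The forecast of 1.35 Å for B4-H4 came out 0.10 Å too long, which counts as a hit. On the carbon side, the path has an H4-C1 distance of 1.10 Å at the product end of the path and an H4-C1 distance of 2.06 Å at the transition state. The forecast of 1.45 Å for H4-C1 came out 0.61 Å too short.

How far have the bonds come at that point? Distances are one measure, and bond orders are another. By bond order is meant the Wiberg bond order in the IAO basis, by charge the IAO charge, at B3LYP-D3(BJ)/def2-SVP. The transition state has an H4-C1 bond order of 0.07 at the transition state and a B4-H4 bond order of 0.87. Around O8 the optimised structure shows a C1-O8 bond order of 1.50 and a B4-O8 bond order of 0.55. In terms of progress, H4-C1 stands at 5% of its change in bond order, and B4-H4 stands at 10% of its change in bond order. On average the two forming and breaking bonds stand at 7% of their change in bond order. The blind forecast that the transition state would be central does not hold: the transition state is early.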